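What sits on the reacting atoms can be read from the reaction as drawn: `COC(=O)[C:7]1=[C:4](c2c(F)c(F)c(F)c(F)c2F)[C@H:2]2O[C@@H:3]1[CH:6]=[CH:1]2>>COC(=O)[C:7]#[C:4]c1c(F)c(F)c(F)c(F)c1F.o1[cH:2][cH:1][cH:6][cH:3]1`. As drawn, from left to right, this step is a retro-Diels-Alder loss of an alkyne from a 7-oxanorbornadiene to a furan.

Which groups stand at the reacting carbons? C7 bears the ester group, a methyl ester joined through its carbonyl carbon. C4 bears the pentafluorophenyl ring, with fluorine on all five free ring positions. C7 and C4 share a double bond, so these two groups stand on neighbouring carbons. C2 and C3 each bear one hydrogen and the bridging oxygen. C1 and C6 each bear one hydrogen and share the second double bond of the reactant.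

How is the bicycle built? C2 and C3 are the bridgeheads, and three links run between them: the oxygen, the pair C4 and C7, and the pair C1 and C6. C2 is bonded to C4 and C1, and C3 is bonded to C7 and C6. The six carbons form a six-membered ring, and the oxygen spans it, closing two five-membered rings.

Which bonds must break? Two carbon-carbon single bonds break, C2-C4 and C3-C7. These are the only links between the C7-C4 unit and the oxygen-bearing ring, so one molecule becomes two.

What is new in the products? C7-C4 rises to a triple bond, and this alkyne joins the ester group directly to the pentafluorophenyl ring. The other product is furan: C2-C1 and C6-C3 rise to double bonds, C1-C6 drops to a single bond, and each carbon of the ring bears one hydrogen.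

Both barriers are electronic energies in the gas phase, counted from the reactant at its lowest located minimum, on geometries from B3LYP-D3(BJ)/def2-SVP. The barrier of this step: 34.4 kcal/mol at B3LYP/def2-SVP; 35.4 kcal/mol at B3LYP-D3(BJ)/def2-SVP; the move, +1.0 kcal/mol. Over 153 steps of the class, computed alike, that change has a median of -0.1 kcal/mol; its middle eight tenths run from -0.5 kcal/mol to +0.7 kcal/mol: this step lies over the upper end of that span. Between B3LYP/def2-SVP and B3LYP-D3(BJ)/def2-SVP the class's median move is small, -0.1 kcal/mol: on a next step of this class computed alike it is the allowance that counts: 0.8 kcal/mol around the barrier at B3LYP/def2-SVP with the median added, as in eight of ten or more of these steps. Tried on this step: 34.3 kcal/mol expected, 35.4 kcal/mol found at B3LYP-D3(BJ)/def2-SVP: off by 1.1 kcal/mol, outside the allowance. On the same geometries the more reliable ωB97M-V/def2-TZVP gives this step a barrier of 42.4 kcal/mol.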